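`C[C:7]1=[CH:9][C:1](=O)[C@H:8]1OC(F)(F)F`

Which bonds have to be made and broken among C1, C7, C8 and C9 in `C[C:7]1=[CH:9][C:1](=O)[C@H:8]1OC(F)(F)F>>C/[C:7]([CH:9]=[C:1]=O)=[CH:8]\OC(F)(F)F`? The step drawn here, read from left to right, is an electrocyclic ring opening of a cyclobutenone to a vinylketene. C1-C8 is the bond that breaks, and no bond forms between atoms that were apart. The other three changes are changes of order: C1-C9 rises to a double bond, C7-C8 rises to a double bond, and C9-C7 drops to a single bond. The reactant is a four-membered ring of C1, C9, C7 and C8, taken round in that order. C1 is the carbonyl carbon, with its oxygen outside the ring, and it is singly bonded to C9 and to C8. C9 carries one hydrogen and is double bonded to C7. C7 carries the methyl group and is singly bonded to C8. C8 is the stereocentre of the ring: it carries one hydrogen and the trifluoromethoxy group, whose oxygen is bonded directly to C8. The product is an open chain. New in it are the ketene unit, in which C1 bears two double bonds, one to its oxygen and one to C9, and the double bond between C7 and C8. C7 now holds the methyl group and C9, and C8 holds its hydrogen and the trifluoromethoxy group. As drawn, the trifluoromethoxy group on C8 and the methyl group on C7 stand on the same side of that double bond. On geometries from B3LYP-D3(BJ)/def2-SVP throughout: electronic energies in the gas phase, with barriers from the reactant at its lowest located minimum. This step's barrier reads 22.7 kcal/mol at B3LYP/def2-SVP and 22.7 kcal/mol at B3LYP-D3(BJ)/def2-SVP, a move by 0.0 kcal/mol. The 578 steps of its class computed alike show -0.5 kcal/mol in the median for that change, eight of ten between -1.3 kcal/mol and +0.1 kcal/mol: this step lies inside that span. Between B3LYP/def2-SVP and B3LYP-D3(BJ)/def2-SVP the class's median move is small, -0.5 kcal/mol: on a next step of this class computed alike it is the allowance that counts: 0.8 kcal/mol around the barrier at B3LYP/def2-SVP with the median added, as in eight of ten or more of these steps. This step's own sum, 22.2 kcal/mol, misses its barrier at B3LYP-D3(BJ)/def2-SVP by 0.5 kcal/mol: within the allowance.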